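A: The bonds to account for in `C[CH:5](C)[S:6][S@:2](c1cccc(C(F)(F)F)c1)=[O:8]>>C[C:5](C)=[S:6].FC(F)(F)c1cccc([S:2][OH:8])c1` are these: H5-O8 forms, H5-C5 breaks and S6-S2 breaks.

B: Is that the whole of the change around the two sulfur atoms?

A: Read the drawing. C5 carries two methyl groups, H5 and S6. S6 is joined to S2, and S2 carries O8 and the aryl ring with its trifluoromethyl group. On the right, C5-S6 gains double-bond character, S2-O8 drops from a double to a single bond, and H5 ends up on O8, which stays on S2.

B: So the molecule on the left comes apart into two: a fragment around C5 and S6, and an aryl fragment around S2, O8 and H5. What do we call the step?

A: The step drawn here, read from left to right, is a syn elimination of a thiosulfinate over five centres, giving a thiocarbonyl compound and a sulfenic acid.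

B: Then the open questions. How high is the saddle point between these two ends? Does that height hold from one level of theory to the next on the same geometries? Does a continuum solvent move it? And does the step end above or below where it began?

A: Start with the terms: the setting, unless another is named: electronic energy, ωB97M-V/def2-TZVP//B3LYP-D3(BJ)/def2-SVP, the gas phase, with a barrier measured from the reactant at its lowest located minimum.

B: In those terms, how high is it?

A: In the calculation, the step faces a 29.8 kcal/mol barrier in electronic energy above the reactant at its lowest located minimum at ωB97M-V/def2-TZVP//B3LYP-D3(BJ)/def2-SVP in the gas phase.

B: Is that the one number for this saddle point? What do other levels give on the same structures?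

A: Level after level on the same structures (the saddle point and the minima on both sides, from B3LYP-D3(BJ)/def2-SVP), the barrier in electronic energy above the reactant at its lowest located minimum in the gas phase reads 16.7 kcal/mol at B3LYP-D3(BJ)/def2-SVP, 22.9 kcal/mol at M06-2X/6-31G(d), 27.7 kcal/mol at M06-2X/def2-TZVP, 20.6 kcal/mol at ωB97X-D/def2-SVP and 29.8 kcal/mol at ωB97M-V/def2-TZVP.

B: Take them one at a time, against the level that produced the geometries.

A: With B3LYP-D3(BJ)/def2-SVP as the reference, M06-2X/6-31G(d)//B3LYP-D3(BJ)/def2-SVP gives a barrier, counted from the reactant at its lowest located minimum, that is 6.2 kcal/mol higher, in electronic energy in the gas phase.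

B: And the same functional with the other basis set?

A: With B3LYP-D3(BJ)/def2-SVP as the reference, M06-2X/def2-TZVP//B3LYP-D3(BJ)/def2-SVP gives a barrier, counted from the reactant at its lowest located minimum, that is 11.0 kcal/mol higher, in electronic energy in the gas phase.

B: What remains?

A: With B3LYP-D3(BJ)/def2-SVP as the reference, ωB97X-D/def2-SVP//B3LYP-D3(BJ)/def2-SVP gives a barrier, counted from the reactant at its lowest located minimum, that is 3.9 kcal/mol higher, in electronic energy in the gas phase.

B: Now the medium. What do the continuum models do to the barrier?

A: Going from the gas phase to a conductor-like polarizable continuum model of acetonitrile at B3LYP-D3(BJ)/def2-SVP, in electronic energy, moves the barrier, counted from the reactant at its lowest located minimum, by 0.8 kcal/mol: the two values count as about the same. With the other model, going from the gas phase to the SMD (solvation model based on density) continuum model of acetonitrile at B3LYP-D3(BJ)/def2-SVP, in electronic energy, moves the barrier, counted from the reactant at its lowest located minimum, by 0.3 kcal/mol: the two values count as about the same.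

B: And the second solvent?

A: Going from the gas phase to a conductor-like polarizable continuum model of toluene at B3LYP-D3(BJ)/def2-SVP, in electronic energy, moves the barrier, counted from the reactant at its lowest located minimum, by 0.5 kcal/mol: the two values count as about the same. With the other model, going from the gas phase to the SMD (solvation model based on density) continuum model of toluene at B3LYP-D3(BJ)/def2-SVP, in electronic energy, moves the barrier, counted from the reactant at its lowest located minimum, by 0.1 kcal/mol: the two values count as about the same.

B: Where does the step lead, then?

A: The step has a reaction energy of -5.2 kcal/mol in electronic energy between the minima at the two ends of the path at B3LYP-D3(BJ)/def2-SVP in the gas phase. It has a reaction energy of 5.4 kcal/mol in electronic energy between the minima at the two ends of the path at ωB97M-V/def2-TZVP//B3LYP-D3(BJ)/def2-SVP in the gas phase.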